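Question: which bonds change in the step below, what does each reacting atom bear on either side of it, and what barrier does the calculation give?

In the reaction as drawn, `Fc1ccccc1[C:8]1=[CH:6][CH2:2][C:7](=[O:4])[CH2:1]1>>[O+:4]#[C-:7].Fc1ccccc1[C:8]([CH:6]=[CH2:2])=[CH2:1]`, the carbonyl carbon C7 sits between two methylene groups, C1 and C2, and the alkene carbon C8 carries a phenyl ring with fluorine on the ring carbon next to the point of attachment. As drawn, from left to right, this step is a cheletropic loss of carbon monoxide from a cyclic ketone to a diene.

The reactant is a ring of five carbon atoms, closed through C8, C6, C2, C7 and C1. It holds a ketone at C7, with O4 double-bonded to that carbon, and a carbon-carbon double bond between C6 and C8, where C6 bears one hydrogen. C1 links C7 to C8, and C2 links C7 to C6. The aryl ring and its fluorine hold no bond that changes.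

Two bonds break, C2-C7 and C1-C7, and both belong to the carbonyl carbon: the ring opens at C7, and that carbon leaves with O4 as carbon monoxide. C7-O4, a double bond in the ketone, is drawn as a triple bond in carbon monoxide, with a formal positive charge on O4 and a formal negative charge on C7. In the carbon chain left behind, C2-C6 rises to a double bond and C8-C1 rises to a double bond, while C6-C8 drops to a single bond. The new open-chain diene ends in two methylene groups, C1 and C2, and C8 keeps the aryl group as an inner carbon of the chain.

On geometries from B3LYP-D3(BJ)/def2-SVP throughout: electronic energies in the gas phase, with barriers from the reactant at its lowest located minimum. Between B3LYP-D3(BJ)/def2-SVP and ωB97M-V/def2-TZVP this step's barrier moves by +1.4 kcal/mol: from 55.6 kcal/mol to 57.0 kcal/mol. Among the 378 steps of its class computed alike the median move is +2.5 kcal/mol; between +1.2 kcal/mol and +3.4 kcal/mol lie eight of ten: this step lies inside that span. The barrier at B3LYP-D3(BJ)/def2-SVP with the class's median added came within 1.3 kcal/mol of the barrier at ωB97M-V/def2-TZVP in eight of ten or more of these steps: allow for as much on a next step of the class. This step's own sum, 58.1 kcal/mol, misses its barrier at ωB97M-V/def2-TZVP by 1.1 kcal/mol: within the allowance.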